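In `C#[C:4][C:8](C)([CH:2]=[O:6])[NH:7]C>>C#[C:4][CH:2]([OH:6])/[C:8](C)=[N:7]/C` the bonds to be made are C2-C4 and O6-H7, and the bonds to be broken are C8-C4 and N7-H7. In this step a carbon-carbon bond forms, a hydrogen-oxygen bond forms, a carbon-carbon bond breaks, a hydrogen-nitrogen bond breaks, a carbon-nitrogen single bond becomes a double bond and a carbon-oxygen double bond becomes a single bond; the steps of its class, steps that start from one molecule, taken from a public data set and computed anew, all share this pattern of bonds between the same elements. In the steps of one class the same bonds change and the same ones share an atom; the members have at most 10 non-hydrogen atoms. The reactant is an open-chain amino aldehyde built around C8, a carbon that bears no hydrogen. Four groups sit on C8: a methyl group, the ethynyl group through its inner carbon C4, the formyl carbon C2 and the amine nitrogen N7. N7 carries a methyl group besides H7, and C2 carries one hydrogen besides its double bond to O6. C2 and C4 are both neighbours of C8, so the ethynyl group passes from C8 to C2. H7 passes from N7 to O6, two atoms linked through C8 and C2. At the saddle point the reacting atoms form a ring of six atoms. The product is an open-chain alcohol and imine. Through the new C2-C4 bond, C2 now bears the ethynyl group, and through the new O6-H7 bond it bears a hydroxyl group, as C2-O6 drops to a single bond. C8-N7 rises to a double bond, and C8 now has three neighbours: its methyl group, C2 and N7. Both barriers are electronic energies in the gas phase, counted from the minimum at the reactant end of the path, on geometries from B3LYP-D3(BJ)/def2-SVP. +0.3 kcal/mol: by so much this step's barrier moves from M06-2X/def2-TZVP, 39.1 kcal/mol, to ωB97M-V/def2-TZVP, 39.4 kcal/mol. For that change the class's median is +0.2 kcal/mol over 60 steps computed alike; eight of ten lie between -0.9 kcal/mol and +2.9 kcal/mol; this step lies inside that span. The class's median move is small, +0.2 kcal/mol, so it is the allowance that counts; what carries over to a next step computed alike is the barrier at M06-2X/def2-TZVP plus the class's median, with an allowance of 2.7 kcal/mol, as an estimate of the barrier at ωB97M-V/def2-TZVP: of the steps counted, eight of ten or more bear that out. Taken as it is, this step's barrier at M06-2X/def2-TZVP misses the one at ωB97M-V/def2-TZVP by 0.3 kcal/mol; the sum with the median, 39.3 kcal/mol, is 0.1 kcal/mol off, within the allowance. This step is one of the 60 steps counted.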